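Which groups sit at the reacting atoms of this step, and what changes between its two sides?

Take the drawing in front of you: `C[c:3]1[n:2][n:6][cH:11][n:4][n:5]1.O=C(C(F)(F)F)[CH:1]=[CH2:9]>>C[C@:3]12[N:2]=[N:6][C@H:11]([N:4]=[N:5]1)[C@H:1](C(=O)C(F)(F)F)[CH2:9]2`. The step drawn here, read from left to right, is a Diels-Alder reaction of an azine with an alkene or allene.

Look at the left side, where two molecules stand. The azine is a ring of six atoms, four of them nitrogen and two of them carbon, and the two carbons face each other across the ring. C3 bears a methyl group, and C11 bears a hydrogen. The alkene is also a ketone: its double bond C9-C1 has a methylene end at C9, while C1 bears a hydrogen and the carbonyl group, whose carbon in turn bears a trifluoromethyl group.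

The right side holds one molecule. Two bonds form. C3-C9 links the methylene end to the ring carbon with the methyl group, and C11-C1 links the carbon with the carbonyl group to the ring carbon with the hydrogen. No bond breaks. C9-C1 drops to a single bond. In the former ring, C3-N2, C3-N5, N4-C11 and N6-C11 each drop to a single bond, and N2-N6 and N5-N4 each rise to a double bond.

The product is bicyclic: three bridges of two atoms each run between C3 and C11, and any two of these bridges make a ring of six members. The drawing gives C3, C11 and C1 a defined configuration.

In this class two molecules become one; a single level serves throughout, B3LYP-D3(BJ)/def2-SVP in the gas phase, for geometries and harmonic frequencies too; both reaction energies are taken between the separate, relaxed molecules of the two sides, the reactant side's energy being taken off the product side's. For this step the calculation gives a reaction energy of -20.0 kcal/mol in electronic energy and of -15.7 kcal/mol with zero-point energy: its correction is +4.3 kcal/mol. The correction is a change in zero-point energy, the energy that every vibration keeps even at absolute zero: one molecule made from two has more vibrations than the two had together. Across all classes, over 22,029 computed steps in which two molecules become one (none larger than 28 non-hydrogen atoms), the median correction is +4.5 kcal/mol, four in five from +3.4 kcal/mol to +5.6 kcal/mol; for a step whose class is not counted, that gives: electronic reaction energy plus 4.5 kcal/mol, margin 1.1 kcal/mol. That margin comes from the classes counted, most of them cycloadditions, and holds less often outside them. The 586 steps counted for this class have their median correction at +4.1 kcal/mol, and four in five of the corrections lie between +3.6 kcal/mol and +4.6 kcal/mol; this step lies inside that range. The class's rule gives a further step's reaction energy with zero-point energy as its electronic reaction energy plus 4.1 kcal/mol, give or take 0.5 kcal/mol, that range's farthest reach from its median; it is the correction's spread that the margin measures: how accurate the reaction energy is at this level is another matter. Worked on this step, the rule by the count of molecules gives -15.5 kcal/mol; computed: -15.7 kcal/mol; 0.2 kcal/mol apart, inside the count's margin of 1.1 kcal/mol. With the class known, -20.0 kcal/mol plus 4.1 kcal/mol comes to -15.9 kcal/mol, which leaves 0.2 kcal/mol to the computed -15.7 kcal/mol, inside the class's margin of 0.5 kcal/mol; on this step neither rule is the closer.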